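Take this step: `[Pd+:4]<-1(<-[P:1](CCC[P:3]1(c1ccccc1)c1ccccc1)(c1ccccc1)c1ccccc1)[C@H:6]([CH2:5]c1cccc2N(C(Nc3cnccc3)=O)CCc21)C(OC)=O>>[PdH+:4]<-1<-2(<-[CH:6](C(=O)OC)=[CH:5]1c1cccc3c1CCN3C(=O)Nc1cnccc1)<-[P:3](c1ccccc1)(CCC[P:1]2(c1ccccc1)c1ccccc1)c1ccccc1`. Start at the pyridine ring, whose carbon carries the urea nitrogen; the urea carbonyl runs to the ring nitrogen of an indoline, and the benzene edge of that indoline holds C5, which bears H5 and is bonded to C6. C6 carries a methyl ester and is bonded to Pd4, the metal at the far end of the walk. The step is the loss of a beta hydrogen from a cationic palladium alkyl to the metal. In the drawing Pd4-H5 forms while C5-H5 breaks; C5 joins Pd4 as part of the bound alkene. Both energies and geometries are those of a neural network potential named OrbMol v2. The ligands of Pd4 at the start include bis(diphenylphosphino)propane. The drawing leaves it out, but at the start H5 and C5 are already held by Pd4, an agostic contact. This is a single step of the cycle, from a complex taken as formed. A blind forecast came first, written from the drawing, the type of step and a note on the start, with no number to hand.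

The forecaster began from the agostic cation, reasoning that the costly opening of a coordination site had already been paid and that only a short slide of H5 from C5 onto the metal remained, with little movement of heavy atoms, so the barrier should be small. The forecaster took the charge as making Pd4 a strong acceptor and judged the wide-biting diphosphine, though it crowded the square plane, electron-rich enough to feed the carbon-hydrogen antibonding orbital, and both points seemed to favour easy transfer. The ester on C6 looked likely to weaken the metal-carbon bond and to make the emerging alkene a good acceptor, while the aryl group on C5 seemed to stabilise the new double bond and weaken C5-H5, and together these were thought to lower the barrier and the product energy. Against this, the forecaster noted that the hydride had to sit opposite a phosphorus, a poor arrangement, and that a hindered alkene would hold weakly to a crowded metal, so the hydride-alkene product was placed slightly above the agostic start. The saddle was judged late, on a flat surface with the hydride nearly formed, Pd4-H5 only slightly longer than a normal hydride and C5-H5 stretched far beyond an agostic bond.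

Then came the calculation, energies first. OrbMol v2 aims to copy ωB97M-V/def2-TZVPD, and a small network trained at this level on similar steps corrected the electronic energies. The complex is a cation with one charge, computed without a counterion. Counting starts at the starting form, with gas-phase electronic energy. The step carries a 6.1 kcal/mol barrier. The path started from a single initial conformer. The guess for the barrier, 4.5 kcal/mol, proved 1.6 kcal/mol too low. The second minimum sits 3.0 kcal/mol above the first. The guess for end minus start, 2.0 kcal/mol, proved 1.0 kcal/mol too low. Zero-point energy is not part of the electronic energies, and a hydrogen moves in this step.

Now follow the moving hydrogen. C5-H5 runs from 1.16 Å in the reactant form to 1.69 Å in the transition structure. The forecast of 1.47 Å for C5-H5 in the transition state turned out 0.22 Å too short. Pd4-H5 is 1.59 Å at the transition state and 1.56 Å in the product form. For Pd4-H5 at the transition state the guess stood at 1.61 Å, 0.02 Å too long.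

The heavy atoms tell the rest. Pd4-C5 is 2.36 Å in the reactant form and 2.27 Å in the transition state. Pd4-C6 passes from 2.05 Å through 2.17 Å at the saddle to 2.32 Å. C6-C5 reads 1.41 Å in the transition structure, against 1.50 Å in the reactant form and 1.36 Å in the product form. In the reactant form Pd4-P1 is 2.24 Å, at the transition state 2.32 Å, in the product form 2.36 Å. Pd4-P3 stands at 2.28 Å at the transition state, against 2.35 Å in the reactant form and 2.25 Å in the product form. In the reactant form the angle C6-Pd4-P1 is 94°, at the transition state 96°, in the product form 92°. Last come details for anyone redrawing the end form. On Pd4, C6 lies opposite P3 at the start and the former H5 opposite P1 at the end; rearranged forms were not computed. The bound alkene ends with its two groups on opposite sides of the double bond.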